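`CC[C:3](C)=[N+:4]=[N-:9].OC[C:1]#[CH:2]`

Which bonds have to be made and which have to be broken, among C3, N4, N9, C1 and C2? You can read that off the reaction as drawn: `CC[C:3](C)=[N+:4]=[N-:9].OC[C:1]#[CH:2]>>CC[C@@:3]1(C)[N:4]=[N:9][CH:2]=[C:1]1CO`. The step drawn here, read from left to right, is a 1,3-dipolar cycloaddition of a diazo compound to an alkyne.

Take the diazo compound, `CC[C:3](C)=[N+:4]=[N-:9]`, and look at C3. What does it carry? An ethyl group, a methyl group and a double bond to N4. N4 bears the formal plus charge and is doubly bonded to the end nitrogen, N9, which bears the formal minus charge. Now take the alkyne, `[CH:2]#[C:1]CO`. C1 and C2 are joined by a triple bond; C1 bears a hydroxymethyl group and C2 bears one hydrogen.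

What has to be made, then? Two new bonds: C3-C1 forms and N9-C2 forms. Look at the pairing, because you need to get it right from the labels: the carbon end of the diazo unit meets the alkyne carbon with the hydroxymethyl group, and the nitrogen end meets the alkyne carbon with the hydrogen. And what has to be broken? You will find no bond that is lost outright. C3-N4 drops to a single bond, and C1-C2 is a double bond in the product. N4-N9 is drawn as a double bond on both sides of the arrow.

At the saddle point, C3, N4, N9, C2 and C1 form a ring of five atoms.

What do you get at the end? You get `CC[C@@:3]1(C)[N:4]=[N:9][CH:2]=[C:1]1CO`. What is new in it is a five-membered ring closed by the two new bonds, with the formal charges gone and C3 now a saturated ring carbon that bears the ethyl and methyl groups.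

B3LYP-D3(BJ)/def2-SVP for energies, geometries and harmonic frequencies alike, ideal gases at 298.15 K and 1 atm each; in this class two molecules meet at the saddle point, and barriers count from the separated molecules. A Gibbs free energy of activation adds to the electronic barrier the changes in zero-point energy, thermal enthalpy and, times minus the temperature, entropy. A correction of +13.8 kcal/mol leads from 7.9 kcal/mol in electronic energy to 21.7 kcal/mol in free energy. By itself the entropy term is +13.4 kcal/mol: two molecules that moved freely are one unit at the saddle point, and that motion is now vibration. 227 reactions counted for the class: a median correction of +12.8 kcal/mol, four in five between +11.6 kcal/mol and +14.4 kcal/mol; here it lies inside that range. For a further reaction of the class: its electronic barrier plus 12.8 kcal/mol, margin 1.6 kcal/mol: enough in at least four of five counted reactions. 7.9 kcal/mol plus 12.8 kcal/mol makes 20.7 kcal/mol; computed: 21.7 kcal/mol; the gap, 1.0 kcal/mol, lies inside the margin.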